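What happens to the bonds in `c1csc([C:2]#[N+:9][O-:5])c1.CCS[CH:6]=[CH2:1]>>CCS[C@@H:6]1[O:5][N:9]=[C:2](c2cccs2)[CH2:1]1`, and how high is the barrier?

Start with the bonds. Two bonds have to form, C2-C1 and O5-C6. C1-C6 drops to a single bond, and C2-N9 goes from a triple to a double bond. As drawn, from left to right, this step is a 1,3-dipolar cycloaddition of a nitrile oxide to an alkene. Partner A is `[O-:5][N+:9]#[C:2]c1cccs1`, which bears C2, O5 and N9, and partner B is `[CH2:1]=[CH:6]SCC`, which bears C1 and C6.

Now look at what sits on the reacting atoms. C2 carries the thiophene ring, C6 carries the sulfur of the ethylthio group, and C1 is a methylene end. N9 stands between C2 and O5. The product ring has five atoms.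

Two questions are open. Do C2-C1 and O5-C6 grow at one pace, or does one run ahead? And which partner hands over electrons on the way?

The charges are IAO charges and the bond orders are of Wiberg's kind, in the IAO basis. The optimised geometry of the saddle point has C2-C1 at 2.18 Å and O5-C6 at 2.53 Å at the transition state. The finished ring has C2-C1 measuring 1.51 Å at the product end of the path and O5-C6 measuring 1.44 Å.

How far has each new bond come? The calculation finds C2-C1 with a bond order of 0.31 at the transition state and O5-C6 with a bond order of 0.16. C2-C1 stands at 31% of its change in bond order, and O5-C6 stands at 17% of its change in bond order. Along the path O5-C6 lags behind C2-C1. Turning to the bonds already present, the same structure holds C2-N9 with a bond order of 2.03 at the transition state, C1-C6 with a bond order of 1.62 and O5-N9 with a bond order of 1.40. On average the two forming bonds stand at 24% of their change in bond order, and the saddle point is early. The path has a single stage.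

Now the electrons. Partner B has given up 0.09 e of charge at the transition state, and partner A has taken up 0.09 e of charge at the transition state.

That leaves the energy. What follows is electronic energy at B3LYP-D3(BJ)/def2-SVP in the gas phase, with each barrier counted from the complex of the two partners, wherever nothing else is named. How high is the step? In the calculation, the saddle point stands at a barrier that comes to 15.2 kcal/mol in electronic energy above the complex of the two partners at B3LYP-D3(BJ)/def2-SVP in the gas phase.

What does it cost to bend each partner into shape? The electronic distortion energy of partner A at B3LYP-D3(BJ)/def2-SVP in the gas phase, 17.4 kcal/mol, is larger than that of partner B, 3.8 kcal/mol.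

Where does the step end? The calculation closes it with a -35.7 kcal/mol reaction energy in electronic energy between the minima at the two ends of the path at B3LYP-D3(BJ)/def2-SVP in the gas phase. On the same geometries the more reliable ωB97M-V/def2-TZVP gives this step a reaction energy of -45.7 kcal/mol.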